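How high is the barrier of the step `C[C:3](=[CH2:5])[CH2:9][O:1][C:2](C(F)(F)F)=[NH:7]>>C[C:3]([CH2:5][NH:7][C:2](C(F)(F)F)=[O:1])=[CH2:9]`, and how far does that number shift between the settings of the calculation?

Start with the ring of six atoms in which the bonds change at the saddle point: O1, C2, N7, C5, C3 and C9, in a chair. These atoms already form one open chain in the reactant, `[CH2:5]=[C:3](C)[CH2:9][O:1][C:2](=[NH:7])C(F)(F)F`, and it helps to walk along it. Take N7 as the starting point. It carries one hydrogen and is double-bonded to C2. C2 also bears the trifluoromethyl group and O1, and this part of the molecule is an imidate. O1 is joined to C9, a methylene carbon. C9 is joined to C3, which bears a methyl group, and C3 is double-bonded to C5, the methylene end of the alkene. N7 and C5 stand at the two ends of the chain, and they are the two atoms that meet.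

Now look at the product, `[CH2:9]=[C:3](C)[CH2:5][NH:7][C:2](=[O:1])C(F)(F)F`. N7 is bonded to C2 and C5 and still carries one hydrogen. C2 has a double bond to O1, and this part of the molecule is an amide. C3 keeps its methyl group and now has its double bond to C9. The three-carbon unit has changed the end by which it is held: O1 holds it at C9 in the reactant, and N7 holds it at C5 in the product.

Read bond by bond, O1-C9 breaks and N7-C5 forms. Four other bonds change order. C2-O1 rises to a double bond, and C9-C3 rises to a double bond. N7-C2 drops to a single bond, and C3-C5 drops to a single bond. The next question is the height of the climb to the saddle point.

Each number in a solvent rests on single points at the gas-phase geometries, in electronic energy at B3LYP-D3(BJ)/def2-SVP, and is set against the gas phase; the barrier is counted from the minimum at the reactant end of the path; up to 0.5 kcal/mol counts as about the same. The calculation finds a barrier of 32.8 kcal/mol in the gas phase. In acetonitrile the conductor-like model lowers the barrier by 2.5 kcal/mol and SMD lowers it by 2.9 kcal/mol. In toluene the conductor-like model lowers the barrier by 1.3 kcal/mol and SMD lowers it by 1.6 kcal/mol. Of the two solvents in the conductor-like model, acetonitrile gives the lower barrier, by 1.2 kcal/mol. By charge is meant the IAO charge.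

As drawn, the labelled atoms are O1, the oxygen between C2 and C9; C2, the carbon bearing the trifluoromethyl group; N7, the nitrogen; C3, the alkene carbon bearing the methyl group; and C5 and C9, its two methylene neighbours, and at them N7-C5 forms, O1-C9 breaks, C2-O1 and C9-C3 each rise to a double bond, and N7-C2 and C3-C5 each drop to a single bond. At the transition state the labelled atoms bear about as much charge, signs aside, as at the reactant end of the path. Of every 100 steps computed alike whose labelled atoms bear about as much charge, signs aside, at the transition state, acetonitrile in the conductor-like model lowers the barrier in 51, leaves it about the same in 33 and raises it in 16: this step is one of the 51 with the lower barrier; in SMD acetonitrile lowers this step's barrier.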